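Which bonds have to be made and broken in the step `C[C:9](=N)[CH3:2].CC(O)[NH2:5]>>[H]/N=[C:9](\C)[NH:5]C(C)O.[CH4:2]`, and what correction does its barrier take? The steps of one class all share one pattern of changing bonds between the same elements; in this step a carbon-hydrogen bond forms, a carbon-nitrogen bond forms, a carbon-carbon bond breaks and a hydrogen-nitrogen bond breaks; the members are steps that start from two molecules, taken from a public data set and computed anew. The sorting looks at the changing bonds and at which of them share an atom, at nothing beyond in the molecules; the members hold up to 10 non-hydrogen atoms.

Two bonds form, H5-C2 and N5-C9, and two break, N5-H5 and C2-C9. One reactant is an imine. Its central carbon, C9, bears a double bond to an unlabelled nitrogen, which carries one hydrogen, and two methyl groups, one of which is C2. As drawn, C2 carries three hydrogens and its bond to C9, and C9 has no hydrogen of its own. The other reactant has a single saturated carbon that bears one hydrogen, a methyl group, a hydroxyl group and the amino nitrogen N5. Besides that carbon, N5 carries two hydrogens, H5 and an unlabelled one. At the saddle point, the reacting atoms H5, C2, C9 and N5 form a ring of four atoms. What is new in the larger product is the link between the two partners: C9 now bears N5 in place of C2, and N5 keeps one hydrogen. The smaller product is methane, in which H5 is the fourth hydrogen on C2.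

Both barriers count from the separated molecules, at B3LYP-D3(BJ)/def2-SVP in the gas phase, with geometries and harmonic frequencies of that level; in this class two molecules meet at the saddle point. Zero-point energy is what a molecule's vibrations keep at absolute zero; a barrier takes in its change from starting point to saddle point. This step's barrier: 64.9 kcal/mol in electronic energy, 63.0 kcal/mol with zero-point energy; the correction is -1.9 kcal/mol. Among 88 steps of this class the correction runs from -2.9 kcal/mol to -0.5 kcal/mol in four cases of five, with -1.9 kcal/mol as its median; the step told here lies inside that range. For a further step of the class: its electronic barrier less 1.9 kcal/mol, margin 1.4 kcal/mol: enough in at least four of five counted steps. For this step the median correction gives 63.0 kcal/mol, the computed barrier 63.0 kcal/mol: a gap of 0.0 kcal/mol, inside the margin. B3LYP-D3(BJ)/def2-SVP puts this step's electronic barrier too low: on the same geometries ωB97M-V/def2-TZVP gives 74.7 kcal/mol.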